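`[O:7]=[CH2:2].N[CH2:3][NH:8]O`

C3 carries an amino group, H3 and a second hydrogen, and its neighbour N8 carries a hydroxyl group and H8; the partner is formaldehyde, with C2 double-bonded to O7 and only its two hydrogens beside that: `[O:7]=[CH2:2].N[CH2:3][NH:8]O>>[OH:7][CH3:2].N/[CH:3]=[N:8]\O`. In this step a carbon-hydrogen bond forms, a hydrogen-oxygen bond forms, a carbon-hydrogen bond breaks, a hydrogen-nitrogen bond breaks, a carbon-nitrogen single bond becomes a double bond and a carbon-oxygen double bond becomes a single bond; the steps of its class, steps that start from two molecules, taken from a public data set and computed anew, all share this pattern of bonds between the same elements. For the class it counts which bonds change and which of them share an atom, nothing else in the molecules; no member has more than 9 non-hydrogen atoms. For my own later reading, the second molecule is a one-carbon chain: C3 stands between the amino nitrogen and N8, and the oxygen on N8 is a hydroxyl oxygen. This molecule gives up two hydrogens, one from each of two neighbouring atoms, and formaldehyde takes both. H3-C3 breaks and C2-H3 forms, a carbon-to-carbon hydrogen transfer. H8-N8 breaks and O7-H8 forms, a nitrogen-to-oxygen hydrogen transfer. C2-O7 drops to a single bond and C3-N8 rises to a double bond. At the saddle point the reacting atoms form a ring of six atoms. The products are methanol, where C2 now bears three hydrogens and O7 bears the former H8, and N-hydroxyformamidine, where C3 now bears a single hydrogen beside its amino group. The geometries come from B3LYP-D3(BJ)/def2-SVP; the barriers, electronic energies in the gas phase, count from the separated molecules. From B3LYP/def2-SVP to B3LYP-D3(BJ)/def2-SVP this step's barrier goes from 21.8 kcal/mol to 18.5 kcal/mol: by -3.3 kcal/mol. For that change the class's median is -4.5 kcal/mol over 47 steps computed alike; eight of ten lie between -6.1 kcal/mol and -3.6 kcal/mol; this step lies over the upper end of that span. An estimate for a next step of the class computed alike: its barrier at B3LYP/def2-SVP and the class's median on top, 1.6 kcal/mol either way, for the barrier at B3LYP-D3(BJ)/def2-SVP; eight of ten or more of the counted steps bear that out. Left as it stands, this step's 21.8 kcal/mol at B3LYP/def2-SVP lies 3.3 kcal/mol from its barrier at B3LYP-D3(BJ)/def2-SVP; adding the median gives 17.3 kcal/mol and leaves 1.2 kcal/mol: within the allowance; that allowance is the span's longer side from the median: a step can lie beyond the end nearer the median and within the allowance. This step is one of the 47 steps counted. On the same geometries the more reliable ωB97M-V/def2-TZVP gives this step a barrier of 29.2 kcal/mol.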